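`CC(=O)OC[C:3](COC/[CH:5]=[CH:4]/[CH:7]=[CH2:8])=[CH2:1]`

The bonds C8-C1 and C5-C3 have to be made in `CC(=O)OC[C:3](COC/[CH:5]=[CH:4]/[CH:7]=[CH2:8])=[CH2:1]>>CC(=O)OC[C@:3]12COC[C@@H:5]1[CH:4]=[CH:7][CH2:8][CH2:1]2`, and none has to be broken outright.

As drawn, from left to right, this step is an intramolecular Diels-Alder reaction.

What does the starting molecule hold? It is one open chain, `[CH2:8]=[CH:7]/[CH:4]=[CH:5]/COC[C:3](=[CH2:1])COC(C)=O`, and it carries both reacting parts. The four carbons C5, C4, C7 and C8 make up the diene, with double bonds at C4-C5 and C8-C7 and a single bond at C7-C4. The other part is the double bond C1-C3, which ends in a methylene group at C1.

How are the two parts linked? Three atoms stand between C3 and C5: a methylene group on C3, an ether oxygen, and a second methylene group on C5. The new bond C5-C3 therefore joins two carbons that the chain already links, and the new bond C8-C1 joins the two open ends of the chain.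

What becomes of the double bonds? C4-C5 drops to a single bond. C8-C7 drops to a single bond. C1-C3 drops to a single bond. C7-C4 rises to a double bond, the one double bond left among the six reacting carbons.

What do the reacting atoms bear? C1 and C8 are bare methylene ends, each with two hydrogens. C4 and C7 each carry one hydrogen. C5 carries one hydrogen and the linking methylene group. C3 carries no hydrogen: it bears the linking methylene group on one side and an acetoxymethyl group on the other, so the acetate ester stands one carbon away from C3.

What does the product look like? It has two rings. The six-membered ring runs through C3, C5, C4, C7, C8 and C1. The five-membered ring holds the ether oxygen and shares the C5-C3 bond with it. C3 is now a quaternary carbon that keeps its acetoxymethyl group, and C5 keeps its one hydrogen.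

At B3LYP-D3(BJ)/def2-SVP in the gas phase: electronic energies, counted from the minimum at the reactant end of the path; a bond's progress is the share made of its change in Wiberg bond order between the path's two ends.

The barrier comes to 17.5 kcal/mol, the reaction energy to -35.3 kcal/mol.

The saddle point in numbers: C8-C1 2.28 Å (bond order 0.37) and C5-C3 2.22 Å (bond order 0.32).

There the two forming bonds have come 35% of their way on the mean; in its class, 166 steps computed alike, the median is 35% and eight of ten lie between 33% and 38%: this step lies inside that span.

Of these steps the half with a reaction energy of -36.3 kcal/mol or under has its saddle points at a median of 34%, the other half at 37%: in this class the bonds have come less far at the saddle points of the more downhill steps; this step is of the less downhill half.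

From class to class: of the 87 classes computed alike, the third whose median reaction energies are the most downhill (-107.9 kcal/mol to -31.5 kcal/mol) has its classes' saddle points at a median of 27%, the middle third 39%, the third at the uphill end (-9.5 kcal/mol to +39.7 kcal/mol) 51%; this step's class, at -36.3 kcal/mol, is of the first third; for related steps textbooks know this direction, the more downhill the earlier the saddle point, as the Hammond postulate.

On a next step of this step's class allow for 3 points to either side of the class's median: eight of ten or more of its steps lie within that; less far the more downhill that next step is.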